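`C=[N:4][C:1](=C)[CH:8]=[O:2]`

On C1 of the reactant stand three groups: a methylene end joined by a double bond, the formyl group with its carbon C8 and its oxygen O2, and the nitrogen N4, which carries a methylene end of its own, also by a double bond. The reaction as drawn is `C=[N:4][C:1](=C)[CH:8]=[O:2]>>C=[N:4][CH:8]1[O:2][C:1]1=C`. The product holds a three-membered ring with one oxygen atom in it. Both methylene ends keep their double bonds, and C8 carries one hydrogen on both sides of the arrow.

Reading the labels across the arrow, C8-N4 forms, C1-O2 forms, C1-N4 breaks and C8-O2 drops to a single bond. So N4 changes its carbon partner from C1 to C8, and O2 takes on C1 as a second carbon partner. All these bonds lie among four atoms: C1, C8, N4 and O2. In the reactant the chain runs N4, C1, C8, O2; in the product C1, C8 and O2 make up the ring, and N4 stands outside it on C8.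

Throughout, energies are given in electronic energy at B3LYP-D3(BJ)/def2-SVP in the gas phase, unless something else is named, and a barrier is counted from the minimum at the reactant end of the path. Likewise, the bond orders are of Wiberg's kind, in the IAO basis and the charges are IAO charges.

Follow the path from the reactant end, and look at N4, C8 and C1. At 26% of the stretch of the path in which the bonds change the electronic energy at B3LYP-D3(BJ)/def2-SVP in the gas phase is 75.1 kcal/mol above the minimum at the reactant end of the path, with C8-N4 at 1.65 Å (bond order 0.54), C1-O2 at 2.40 Å (0.09), C1-N4 at 1.51 Å (0.89).

Where on the way does the transition state lie? The transition state lies at 51% of the stretch of the path in which the bonds change. Judged by how far the bond changes have come at the transition state, 55% on average (under 40% early, over 60% late), the transition state is central; the per cent of the stretch says where it lies on the way, which is another measure.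

How high is that point above the reactant end? The calculation gives a barrier in electronic energy above the minimum at the reactant end of the path at B3LYP-D3(BJ)/def2-SVP in the gas phase that comes to 94.1 kcal/mol. Beside it stands a barrier in electronic energy above the minimum at the reactant end of the path at ωB97M-V/def2-TZVP//B3LYP-D3(BJ)/def2-SVP in the gas phase that comes to 92.9 kcal/mol.

Do the bonds change together or one after the other? Along the path C1-N4 changes before C1-O2, and along the path C1-O2 lags behind C8-N4. C8-N4 reaches half of its change at 27% of the stretch of the path in which the bonds change, C1-N4 reaches half of its change at 43% of that stretch, and C1-O2 reaches half of its change at 67% of that stretch. The path runs in one stage.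

At the transition state, which has come further, C8-N4 or C1-O2? At the transition state, C8-N4 is further along than C1-O2.

Then the atoms to look at are C1 and O2, where the ring closes. At 100% of the stretch of the path in which the bonds change the electronic energy at B3LYP-D3(BJ)/def2-SVP in the gas phase is 39.4 kcal/mol above the minimum at the reactant end of the path, with C8-N4 at 1.42 Å (bond order 1.04), C1-O2 at 1.51 Å (0.94), C1-N4 at 2.35 Å (0.01). At 100% of that stretch the path is not yet at its end: the energy there lies 10.8 kcal/mol above the minimum at the product end of the path. Over the whole step, the calculation finds a reaction energy in electronic energy between the minima at the two ends of the path at B3LYP-D3(BJ)/def2-SVP in the gas phase that comes to 28.6 kcal/mol.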